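`O=[S@@:7]1[CH2:8][C:5](c2cccc(F)c2)=[CH:9][CH2:3][O:1]1`

C8-S7 and C3-O1 have to break, and every other change is one of bond order between atoms already joined, in the step `O=[S@@:7]1[CH2:8][C:5](c2cccc(F)c2)=[CH:9][CH2:3][O:1]1>>O=[S:7]=[O:1].Fc1cccc([C:5](=[CH2:8])[CH:9]=[CH2:3])c1`. The step drawn here, read from left to right, is a retro-hetero-Diels-Alder loss of sulfur dioxide from a sultine to a diene.

The reactant `O=[S@@:7]1[CH2:8][C:5](c2cccc(F)c2)=[CH:9][CH2:3][O:1]1` is a single ring of six atoms, which runs O1, S7, C8, C5, C9, C3 and back to O1. Sulfur S7 is bonded to its ring neighbours O1 and C8 and carries an exocyclic oxygen through a double bond; it is drawn as a stereocentre. O1 is the ring oxygen between S7 and C3. C8 and C3 are methylene carbons, each bearing two hydrogens. C9 bears one hydrogen and is joined to C5 by the one carbon-carbon double bond of the ring. C5 bears no hydrogen; its substituent is a phenyl ring with fluorine meta to the point of attachment, and no bond of that group changes.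

C8-S7 breaks and C3-O1 breaks. C8-C5 rises to a double bond, C9-C3 rises to a double bond, and C5-C9 drops to a single bond. O1-S7 rises to a double bond. The step thus gives two molecules: `O=[S:7]=[O:1]`, in which S7 now bears two doubly bonded oxygens, O1 and the one that was exocyclic, and the diene `[CH2:3]=[CH:9][C:5](=[CH2:8])c1cccc(F)c1`, an open chain with C8 and C3 as its terminal methylene carbons and the fluorophenyl group on C5. At the saddle point the reacting atoms form a ring of six atoms, and the calculation classes this transition state as endo.

Gas phase, electronic energies, barriers from the reactant at its lowest located minimum; the geometries come from B3LYP-D3(BJ)/def2-SVP. This step's barrier reads 19.1 kcal/mol at B3LYP-D3(BJ)/def2-SVP and 14.3 kcal/mol at B3LYP-D3(BJ)/def2-TZVP, a move by -4.8 kcal/mol. Of its class 105 steps are computed alike: for them that move has a median of -4.7 kcal/mol, and eight of ten lie between -5.3 kcal/mol and -3.3 kcal/mol: this step lies inside that span. A next step of this class computed alike: its barrier at B3LYP-D3(BJ)/def2-SVP plus the class's median, give or take 1.4 kcal/mol, is what to expect at B3LYP-D3(BJ)/def2-TZVP: it held in eight of ten or more of these steps. On this step itself 19.1 kcal/mol with the median added gives 14.4 kcal/mol, 0.1 kcal/mol from the 14.3 kcal/mol at B3LYP-D3(BJ)/def2-TZVP: within that allowance; with nothing added the two barriers lie 4.8 kcal/mol apart; this step is itself among the 105 steps counted.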